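You asked which bonds change in this step, and the drawing answers first: `[CoH:4]<-1(<-[P:2](C)(C)c2ccccc2)(<-[CH2:1]=[CH:3]1COc1ccc(NC(C2CCC2)=O)cc1)(<-[C-]#[O+])<-[C-]#[O+]>>[Co:4](<-[C-]#[O+])([CH2:1][CH2:3]COc1ccc(cc1)NC(C1CCC1)=O)(<-[P:2](C)(C)c1ccccc1)<-[C-]#[O+]`, and C3-H4 forms, and Co4-H4 and Co4-C3 pass into an agostic contact. What happens here is a hydride shift from cobalt to the inner carbon of a bound alkene. Read the start from the metal outward. Cobalt, labelled Co4, carries the hydride H4, the phosphine through P2, and the alkene C1-C3, held side-on through both of its carbons. The ligands on Co4 at the start include dimethylphenylphosphine and two carbon monoxide ligands. C1 is a terminal methylene, while C3 bears a methylene ether leading to a benzene ring, and that ring carries an amide capped by a cyclobutane ring. In the end drawing, C1 is bonded to Co4 as an alkyl carbon, C3 holds the former H4 and keeps the ether arm, and the carbonyls and the phosphine stay on the metal. The atoms that move are H4, which travels from Co4 to C3, and the alkene, which follows it. The neural network potential OrbMol v2 supplied both geometries and energies; OrbMol v2 was fitted to ωB97M-V/def2-TZVPD, and a small network taught at that level on similar steps corrected geometries and energies alike. The drawing leaves some things open, and each has a direct answer. How does the alkene lie against the hydride at the start? At the start the alkene lies across the line from Co4 to H4, so its turn is part of the climb. Where does the phosphine stand while the hydrogen travels? At the start P2 stands beside H4 on Co4, and at the end it still stands beside H4. Does Co4 let go of H4 and C3 entirely at the end? At the end H4 and C3 are held by Co4 in an agostic contact that is not drawn. Which spin state was used? All three points were treated as singlets. Were other arrangements of this complex examined? Forms with the ligands rearranged were not computed. And what about other sites on the molecule, such as the amide? No other reactive group of the molecule was tested. Now follow the atoms through the three points, starting with the hydrogen as it leaves the metal. Co4-H4 goes from 1.47 Å through 1.51 Å at the top of the barrier to 1.78 Å. C3-H4 goes from 1.62 Å at the top of the barrier to 1.16 Å in the final form, and the angle Co4-H4-C3 measures 85° at the top of the barrier. Around the metal, Co4-C3 passes from 2.06 Å in the starting form to 2.12 Å at the top of the barrier and to 2.24 Å in the final form, and at the top of the barrier Co4-C1 is 2.06 Å, in the final form 1.95 Å. At the top of the barrier the angle C1-Co4-H4 comes to 88°. In the starting form C3-C1 is 1.40 Å, at the top of the barrier 1.40 Å, in the final form 1.50 Å. Last come the energies. Numbers mean gas-phase electronic energy, measured from the starting minimum. The step crosses a 10.7 kcal/mol barrier. The barrier belongs to a single starting conformer. The end minus the start is 0.7 kcal/mol, too little to call one the lower. Zero-point energy is missing from the electronic energies, and a hydrogen moves in this step. Which carbon ends on cobalt was set by the drawing and not found by the calculation.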